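Student: Given only the drawn structures of `C[C@H:8]([N:7](O)O)[C@@H:4](O)[CH3:1]>>C/[CH:8]=[CH:4]/O.O[N:7](O)[CH3:1]`, what would somebody say about the saddle point of this fragmentation, and how does that compare with the calculation?

Tutor: The forecaster pictured the methyl carbon handed across a four-membered ring and thought that its bonding orbital would have to point at both partners at once. It reasoned that the migrating carbon could not keep good overlap with both partners, and that the barrier should therefore be very large. The forecaster thought that the hydroxyl group next to the departing methyl would stabilise the developing double bond, and that the nitrogen lone pair could take up the incoming carbon. It judged that such help would leave the orbital problem where it was. On the geometry, the forecaster reasoned that the new bond to nitrogen and the old bond to nitrogen should both be long and of like extent, since it expected hardly any charge separation in the gas phase. The forecaster judged the change in bonding to be symmetric and so expected a central transition state.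

Now set the drawn structures side by side yourself. The reactant is `C[C@H:8]([N:7](O)O)[C@@H:4](O)[CH3:1]`. The products are `C/[CH:8]=[CH:4]/O` and `O[N:7](O)[CH3:1]`. In the reactant, the methyl carbon C1 is bonded to C4, which bears a hydroxyl group, and N7 with its two hydroxyl groups is bonded to C8. Between reactant and products C4-C1 breaks, C8-N7 breaks and C1-N7 forms. C8-C4 rises to a double bond. The four labelled atoms make up the ring of four at the saddle point.

For the distances in that ring, the calculation gives C1-N7 at 2.21 Å and C4-C1 at 2.44 Å and C8-N7 at 1.96 Å at the transition state. To judge the bonds by something other than length we need a definition: the bond orders are of Wiberg's kind, in the IAO basis and the charges are IAO charges, at B3LYP-D3(BJ)/def2-SVP on the data set's geometries. With that in hand, the calculation gives C1-N7 with a bond order of 0.46 at the transition state, C8-N7 with a bond order of 0.47 and C4-C1 with a bond order of 0.37. The remaining ring bond appears as C8-C4 with a bond order of 1.38. On the two bonds that break: the bond order of C4-C1 at the transition state, 0.37, is smaller than that of C8-N7, 0.47. As a share of the change between reactant and products, the three forming and breaking bonds have made 54% of their change in bond order on average at the transition state. The methyl carbon carries -0.40 e on C1, and the nitrogen carries 0.05 e on N7.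

Now the energies, and a word on convention comes with them: barriers are counted from the reactant as the data set optimised it on its own; unless something else is named they are given in electronic energy, in the gas phase, at B3LYP-D3/TZVP. The saddle point and the energies, at B3LYP-D3/TZVP, come from the RGD1 data set, which assigned the saddle point to this reaction with a trained classifier and reports no path followed from it at a DFT level; ours, on the data set's geometries, are the bond orders and charges, at B3LYP-D3(BJ)/def2-SVP. The calculation gives a barrier in electronic energy at B3LYP-D3/TZVP in the gas phase (above the reactant as the data set optimised it on its own) that comes to 98.9 kcal/mol. For the two sides it gives a 20.5 kcal/mol reaction energy in electronic energy at B3LYP-D3/TZVP in the gas phase (between the molecules of the two sides, each as the data set optimised it on its own). For the back reaction it gives a reverse barrier of 78.4 kcal/mol in electronic energy at B3LYP-D3/TZVP in the gas phase (above the separate products, each as the data set optimised it on its own).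

That leaves the verdicts, item by item. On the barrier: the blind forecast of 65.0 kcal/mol for the barrier in electronic energy at B3LYP-D3/TZVP in the gas phase (above the reactant as the data set optimised it on its own) was 33.9 kcal/mol too low. On the bond that forms: the blind forecast of 2.15 Å for C1-N7 at the transition state was 0.06 Å too short, which counts as a hit. On the bond from C8 to nitrogen: the forecast of 2.05 Å for C8-N7 was 0.09 Å too long, which counts as a hit. On the position of the saddle point: the blind forecast that the transition state would be central holds: the transition state is central.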